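Which bonds do I have to make in `CO[C:2]1=[CH:9]C[CH:8]=[CH:7]1.FC(F)[CH:6]=[O:4]>>CO[C:2]1=[CH:7][C@H:8]2C[C@@H:9]1[O:4][C@H:6]2C(F)F`? C8-C6 and C9-O4 are the two new ones. C6-O4 drops to a single bond. C2-C9 drops to a single bond, and so does C8-C7. C7-C2 rises to a double bond. I check the substituents: C2 holds the methoxy group, C6 holds the difluoromethyl group, and the diene ring has five atoms. As drawn, from left to right, this step is a hetero-Diels-Alder reaction of a diene with a heterodienophile.

I take one saddle point. There the reacting atoms form a ring of six atoms, and the shape is endo, with the difluoromethyl group as the reference. I fix the geometries next: the saddle point and the minima on both sides were optimised at B3LYP-D3(BJ)/def2-SVP. Every other level here is a single point on those geometries. My questions are open. How high is the barrier? How far does that number differ from level to level? What does the reaction energy come to at each level?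

The setting, unless another is named: electronic energy, B3LYP-D3(BJ)/def2-SVP, the gas phase, with a barrier measured from the separated molecules. I start where the geometries were found, and the calculation arrives at a barrier of 10.7 kcal/mol at B3LYP-D3(BJ)/def2-SVP in the gas phase, in electronic energy, above the separated molecules. One single point keeps the basis set and leaves out the dispersion term, and it comes to a barrier of 17.8 kcal/mol at B3LYP/def2-SVP//B3LYP-D3(BJ)/def2-SVP in the gas phase, in electronic energy, above the separated molecules. The second basis set, with the dispersion term back in place, yields a barrier of 15.0 kcal/mol at B3LYP-D3(BJ)/def2-TZVP//B3LYP-D3(BJ)/def2-SVP in the gas phase, in electronic energy, above the separated molecules. A second functional on that basis set yields a barrier of 11.0 kcal/mol at PBE0-D3(BJ)/def2-TZVP//B3LYP-D3(BJ)/def2-SVP in the gas phase, in electronic energy, above the separated molecules. A third functional, on a basis set of its own, gives a barrier of 15.4 kcal/mol at ωB97X-D/6-311+G(d,p)//B3LYP-D3(BJ)/def2-SVP in the gas phase, in electronic energy, above the separated molecules. I keep that third functional and return to the second basis set, and I get a barrier of 17.4 kcal/mol at ωB97X-D/def2-TZVP//B3LYP-D3(BJ)/def2-SVP in the gas phase, in electronic energy, above the separated molecules.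

Now the product side, in the same order. I begin with a -18.1 kcal/mol reaction energy at B3LYP-D3(BJ)/def2-SVP in the gas phase, in electronic energy, between the separate, relaxed molecules of the two sides. With the dispersion term left out, I read a -11.4 kcal/mol reaction energy at B3LYP/def2-SVP//B3LYP-D3(BJ)/def2-SVP in the gas phase, in electronic energy, between the separate, relaxed molecules of the two sides. The second basis set brings a -10.9 kcal/mol reaction energy at B3LYP-D3(BJ)/def2-TZVP//B3LYP-D3(BJ)/def2-SVP in the gas phase, in electronic energy, between the separate, relaxed molecules of the two sides. The second functional brings a -21.3 kcal/mol reaction energy at PBE0-D3(BJ)/def2-TZVP//B3LYP-D3(BJ)/def2-SVP in the gas phase, in electronic energy, between the separate, relaxed molecules of the two sides. The third functional brings a -18.0 kcal/mol reaction energy at ωB97X-D/6-311+G(d,p)//B3LYP-D3(BJ)/def2-SVP in the gas phase, in electronic energy, between the separate, relaxed molecules of the two sides on its own basis set. On the second basis set it brings a -16.5 kcal/mol reaction energy at ωB97X-D/def2-TZVP//B3LYP-D3(BJ)/def2-SVP in the gas phase, in electronic energy, between the separate, relaxed molecules of the two sides.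

I return to the barrier and take each shift against the level of the geometries, in that same order. With the dispersion term left out, from B3LYP-D3(BJ)/def2-SVP to B3LYP/def2-SVP//B3LYP-D3(BJ)/def2-SVP the barrier, counted from the separated molecules, rises by 7.1 kcal/mol; both barriers are in electronic energy in the gas phase. On the second basis set, from B3LYP-D3(BJ)/def2-SVP to B3LYP-D3(BJ)/def2-TZVP//B3LYP-D3(BJ)/def2-SVP the barrier, counted from the separated molecules, rises by 4.3 kcal/mol; both barriers are in electronic energy in the gas phase. For the second functional, from B3LYP-D3(BJ)/def2-SVP to PBE0-D3(BJ)/def2-TZVP//B3LYP-D3(BJ)/def2-SVP the barrier, counted from the separated molecules, moves by 0.3 kcal/mol: the two values count as about the same; both barriers are in electronic energy in the gas phase. For the third functional on its own basis set, from B3LYP-D3(BJ)/def2-SVP to ωB97X-D/6-311+G(d,p)//B3LYP-D3(BJ)/def2-SVP the barrier, counted from the separated molecules, rises by 4.7 kcal/mol; both barriers are in electronic energy in the gas phase. For the third functional on the second basis set, from B3LYP-D3(BJ)/def2-SVP to ωB97X-D/def2-TZVP//B3LYP-D3(BJ)/def2-SVP the barrier, counted from the separated molecules, rises by 6.7 kcal/mol; both barriers are in electronic energy in the gas phase.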